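Two bonds carry the change in `C[N+:2](C)([C@@H:3](c1ccccc1Cl)[CH:1]=[CH2:6])[O-:5]>>C[N:2](C)[O:5][CH2:6]/[CH:1]=[CH:3]\c1ccccc1Cl`: C6-O5 forms and C3-N2 breaks. In the reactant, N2 carries a formal positive charge and holds O5, which has a formal negative charge, along with two methyl groups and C3. C3 bears the chlorinated benzene ring and is joined to C1, and C1 is doubly bonded to C6. In the product, both formal charges are gone. C1-C3 rises to a double bond, and C6-C1 drops to a single bond. The step drawn here, read from left to right, is a [2,3]-Meisenheimer rearrangement of an allylic amine oxide.

How high does the saddle point between these two structures stand? Which quantity is meant when one speaks of the barrier, and how much does the answer depend on the kind of energy and on the level of theory? To fix the terms, unless something else is named, an energy here is an electronic energy at ωB97M-V/def2-TZVP on geometries from B3LYP-D3(BJ)/def2-SVP in the gas phase, and a barrier is counted from the reactant at its lowest located minimum. The calculation gives this saddle point a 20.1 kcal/mol barrier in electronic energy above the reactant at its lowest located minimum at ωB97M-V/def2-TZVP//B3LYP-D3(BJ)/def2-SVP in the gas phase.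

Bare electronic energy is only the start of the series. Zero-point energy is the vibrational energy that a molecule retains even in its lowest vibrational state. With this term included, the step has a 19.5 kcal/mol barrier in electronic energy with zero-point energy above the reactant at its lowest located minimum at ωB97M-V/def2-TZVP//B3LYP-D3(BJ)/def2-SVP in the gas phase. Seen as a shift, going from electronic energy to electronic energy with zero-point energy at B3LYP-D3(BJ)/def2-SVP in the gas phase moves the barrier, counted from the reactant at its lowest located minimum, by 0.7 kcal/mol, which counts as about the same. Thermal terms come next, and the step shows a 19.1 kcal/mol barrier in enthalpy above the reactant at its lowest located minimum at ωB97M-V/def2-TZVP//B3LYP-D3(BJ)/def2-SVP in the gas phase. Counted as a shift, going from electronic energy to enthalpy at B3LYP-D3(BJ)/def2-SVP in the gas phase moves the barrier, counted from the reactant at its lowest located minimum, by 1.0 kcal/mol, which counts as about the same. Free energy is the next kind, and the harmonic treatment yields a 20.3 kcal/mol barrier in free energy (harmonic, 1 atm) above the reactant at its lowest located minimum at ωB97M-V/def2-TZVP//B3LYP-D3(BJ)/def2-SVP in the gas phase. A separate treatment of the low modes yields a 19.9 kcal/mol barrier in free energy (low modes after Grimme, 1 atm) above the reactant at its lowest located minimum at ωB97M-V/def2-TZVP//B3LYP-D3(BJ)/def2-SVP in the gas phase. The standard state is the remaining choice, and the harmonic treatment then comes to a 20.3 kcal/mol barrier in free energy (harmonic, 1 M) above the reactant at its lowest located minimum at ωB97M-V/def2-TZVP//B3LYP-D3(BJ)/def2-SVP in the gas phase. With both choices made, the step has a 19.9 kcal/mol barrier in free energy (low modes after Grimme, 1 M) above the reactant at its lowest located minimum at ωB97M-V/def2-TZVP//B3LYP-D3(BJ)/def2-SVP in the gas phase.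

The geometries can also stay fixed while the method of the single-point energy changes. Side by side, the barrier in electronic energy above the reactant at its lowest located minimum in the gas phase, always with the saddle point and the minima on both sides as optimised at B3LYP-D3(BJ)/def2-SVP, comes to 10.2 kcal/mol at B3LYP-D3(BJ)/def2-SVP, 11.8 kcal/mol at B3LYP-D3(BJ)/def2-TZVP, 12.9 kcal/mol at PBE0-D3(BJ)/def2-SVP, 18.3 kcal/mol at ωB97X-D/6-311+G(d,p) and 20.1 kcal/mol at ωB97M-V/def2-TZVP. The first comparison keeps the functional: going from B3LYP-D3(BJ)/def2-SVP to B3LYP-D3(BJ)/def2-TZVP//B3LYP-D3(BJ)/def2-SVP, in electronic energy in the gas phase, raises the barrier, counted from the reactant at its lowest located minimum, by 1.6 kcal/mol. The second keeps the basis set: going from B3LYP-D3(BJ)/def2-SVP to PBE0-D3(BJ)/def2-SVP//B3LYP-D3(BJ)/def2-SVP, in electronic energy in the gas phase, raises the barrier, counted from the reactant at its lowest located minimum, by 2.7 kcal/mol. The third alters both: going from B3LYP-D3(BJ)/def2-SVP to ωB97X-D/6-311+G(d,p)//B3LYP-D3(BJ)/def2-SVP, in electronic energy in the gas phase, raises the barrier, counted from the reactant at its lowest located minimum, by 8.1 kcal/mol.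

Where does the step lead? The step ends with a -17.7 kcal/mol reaction energy in electronic energy between the minima at the two ends of the path at B3LYP-D3(BJ)/def2-SVP in the gas phase. The path closes with a -15.1 kcal/mol reaction energy in electronic energy between the minima at the two ends of the path at ωB97M-V/def2-TZVP//B3LYP-D3(BJ)/def2-SVP in the gas phase.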